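Study note on one step, to reread before quoting any barrier for it: `C[CH2:3][OH:4].COC[C:1](C(F)F)=[O:2]>>C[CH:3]=[O:4].COC[C@@H:1](C(F)F)[OH:2]`. Bonds to keep straight: H3-C1 forms and H4-O2 forms, while H3-C3 breaks and O4-H4 breaks. So H3 goes from carbon to carbon, and H4 goes from oxygen to oxygen. C3-O4 rises to a double bond and C1-O2 drops to a single bond. C3 carries a methyl group; C1 carries a methoxymethyl group and a difluoromethyl group, and in the product it bears four different groups. The step drawn here, read from left to right, is an uncatalysed transfer of two hydrogens from an alcohol to a carbonyl group.

What I need to pin down for later: how high does this saddle point stand above the two separated molecules? How far does that figure move when the kind of energy changes? And how far does it move when the level of theory changes over the same geometries?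

Here the level is ωB97M-V/def2-TZVP//B3LYP-D3(BJ)/def2-SVP in the gas phase, energies are told in electronic energy and a barrier is measured from the separated molecules, save where something else is named. The starting figure for this step is a barrier of 25.1 kcal/mol in electronic energy above the separated molecules at ωB97M-V/def2-TZVP//B3LYP-D3(BJ)/def2-SVP in the gas phase.

Now up the ladder of energy kinds, one rung at a time. With zero-point energy included, the saddle point stands at a barrier of 22.2 kcal/mol in electronic energy with zero-point energy above the separated molecules at ωB97M-V/def2-TZVP//B3LYP-D3(BJ)/def2-SVP in the gas phase. Enthalpy comes next, with a barrier of 21.5 kcal/mol in enthalpy above the separated molecules at ωB97M-V/def2-TZVP//B3LYP-D3(BJ)/def2-SVP in the gas phase. Free energy brings a barrier of 34.8 kcal/mol in free energy (harmonic, 1 atm) above the separated molecules at ωB97M-V/def2-TZVP//B3LYP-D3(BJ)/def2-SVP in the gas phase. Swapping the treatment of the low modes gives a barrier of 35.3 kcal/mol in free energy (low modes after Grimme, 1 atm) above the separated molecules at ωB97M-V/def2-TZVP//B3LYP-D3(BJ)/def2-SVP in the gas phase. The standard state of a free energy for dissolved species fixes the reference concentration at which each molecule is counted. With the standard state switched, the harmonic treatment comes to a barrier of 32.9 kcal/mol in free energy (harmonic, 1 M) above the separated molecules at ωB97M-V/def2-TZVP//B3LYP-D3(BJ)/def2-SVP in the gas phase, and the low-mode treatment to a barrier of 33.4 kcal/mol in free energy (low modes after Grimme, 1 M) above the separated molecules at ωB97M-V/def2-TZVP//B3LYP-D3(BJ)/def2-SVP in the gas phase.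

Now the second axis: same geometries, other levels. The barrier in electronic energy above the separated molecules in the gas phase, always with the saddle point and the minima on both sides as optimised at B3LYP-D3(BJ)/def2-SVP, comes to 15.4 kcal/mol at B3LYP-D3(BJ)/def2-SVP, 19.4 kcal/mol at B3LYP-D3(BJ)/6-31G(d), 24.2 kcal/mol at M06-2X/6-311+G(d,p), 13.2 kcal/mol at PBE0-D3(BJ)/def2-SVP and 25.1 kcal/mol at ωB97M-V/def2-TZVP. Next, each one against the geometry's own level. First the same functional with another basis set: set against B3LYP-D3(BJ)/def2-SVP, B3LYP-D3(BJ)/6-31G(d)//B3LYP-D3(BJ)/def2-SVP raises the barrier, counted from the separated molecules, by 4.0 kcal/mol; both barriers are in electronic energy in the gas phase. Then another functional and another basis set: set against B3LYP-D3(BJ)/def2-SVP, M06-2X/6-311+G(d,p)//B3LYP-D3(BJ)/def2-SVP raises the barrier, counted from the separated molecules, by 8.8 kcal/mol; both barriers are in electronic energy in the gas phase. Then the basis set kept and the functional swapped: set against B3LYP-D3(BJ)/def2-SVP, PBE0-D3(BJ)/def2-SVP//B3LYP-D3(BJ)/def2-SVP lowers the barrier, counted from the separated molecules, by 2.2 kcal/mol; both barriers are in electronic energy in the gas phase.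

Continuum solvent comes last, two models for each of two solvents. In the first solvent, the barrier, counted from the separated molecules, rises by 1.4 kcal/mol on the way from the gas phase into a conductor-like polarizable continuum model of toluene, at B3LYP-D3(BJ)/def2-SVP, in electronic energy, and the barrier, counted from the separated molecules, rises by 1.1 kcal/mol on the way from the gas phase into the SMD (solvation model based on density) continuum model of toluene, at B3LYP-D3(BJ)/def2-SVP, in electronic energy. In the second solvent, the barrier, counted from the separated molecules, rises by 2.4 kcal/mol on the way from the gas phase into a conductor-like polarizable continuum model of acetonitrile, at B3LYP-D3(BJ)/def2-SVP, in electronic energy, and the barrier, counted from the separated molecules, rises by 1.8 kcal/mol on the way from the gas phase into the SMD (solvation model based on density) continuum model of acetonitrile, at B3LYP-D3(BJ)/def2-SVP, in electronic energy.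

The step has a reaction energy of -9.1 kcal/mol in electronic energy between the minima at the two ends of the path at ωB97M-V/def2-TZVP//B3LYP-D3(BJ)/def2-SVP in the gas phase. The path shows a reaction energy of -8.6 kcal/mol in electronic energy between the minima at the two ends of the path at B3LYP-D3(BJ)/def2-SVP in the gas phase.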